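Start with what sits on the reacting atoms in `CO[B:8](OC)[CH2:3][C:2](C(C)C)=[O:5]>>CO[B:8](OC)[O:5][C:2](C(C)C)=[CH2:3]`. On the left, B8 carries two methoxy groups and is bonded to one carbon, C3. C3 is a methylene carbon with two hydrogens, and its other neighbour is C2. C2 is a carbonyl carbon: it is double-bonded to O5 and bears an isopropyl group. As drawn, from left to right, this step is a 1,3-shift of boron from carbon to oxygen in an alpha-boryl ketone.

What do you have in hand, then? You have one molecule, with nothing else drawn beside it, and a chain of four labelled atoms running B8, C3, C2, O5. The two methoxy groups and the isopropyl group stand unchanged on both sides of the arrow. Which atoms carry a formal charge as drawn? None, on either side.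

Which bonds change? Walk along the chain and you can name all four. B8-C3 breaks. B8-O5 forms. C3-C2 rises to a double bond. C2-O5 drops to a single bond. Does any hydrogen change place? No: C3 keeps both of its hydrogens.

And what is new on the right? B8 now bears three oxygens, those of its two methoxy groups and O5, and it has lost its bond to carbon. It still has three neighbours, as it had on the left. O5 now links B8 to C2, and C3 is a terminal methylene end, double-bonded to C2, which still bears the isopropyl group.

Electronic energies in the gas phase, barriers from the reactant at its lowest located minimum; both levels on geometries from B3LYP-D3(BJ)/def2-SVP. From B3LYP-D3(BJ)/def2-SVP to B3LYP-D3(BJ)/def2-TZVP this step's barrier goes from 28.9 kcal/mol to 30.5 kcal/mol: by +1.6 kcal/mol. The 59 steps of its class computed alike show +1.4 kcal/mol in the median for that change, eight of ten between +0.7 kcal/mol and +1.7 kcal/mol: this step lies inside that span. What to allow for on a next step of this class computed alike: 0.7 kcal/mol around the barrier at B3LYP-D3(BJ)/def2-SVP with the class's median added, as in eight of ten or more of these steps. On this step itself 28.9 kcal/mol with the median added gives 30.3 kcal/mol, 0.2 kcal/mol from the 30.5 kcal/mol at B3LYP-D3(BJ)/def2-TZVP: within that allowance; taken as it is, the barrier at B3LYP-D3(BJ)/def2-SVP misses that at B3LYP-D3(BJ)/def2-TZVP by 1.6 kcal/mol; this step is one of the 59 steps counted.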